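`C[C:4](C)=[S+:9][O-:1].O=C/[CH:8]=[CH:3]/C(F)(F)F`

Read from the drawing, two methyl groups sit on C4 of the reactant on the left, while the alkene on the right carries a formyl group on C8 and a trifluoromethyl group on C3: `C[C:4](C)=[S+:9][O-:1].O=C/[CH:8]=[CH:3]/C(F)(F)F>>C[C:4]1(C)[S:9][O:1][C@H:8](C=O)[C@H:3]1C(F)(F)F`. As drawn, from left to right, this step is a 1,3-dipolar cycloaddition of a sulfine (a thiocarbonyl oxide) to an alkene. In the sulfine `C[C:4](C)=[S+:9][O-:1]`, C4 is doubly bonded to S9, which carries a positive formal charge, and S9 is singly bonded to O1, which carries a negative one. The alkene `O=C/[CH:8]=[CH:3]/C(F)(F)F` is an aldehyde, and its two groups stand trans across the C3-C8 double bond, one at each end. Two bonds form. The new bond C4-C3 links the carbon of the sulfine to the carbon bearing the trifluoromethyl group, and the new bond O1-C8 links the oxygen of the sulfine to the carbon bearing the formyl group. C4-S9 drops to a single bond, and C3-C8 drops to a single bond. The product `C[C:4]1(C)[S:9][O:1][C@H:8](C=O)[C@H:3]1C(F)(F)F` is a five-membered ring of C4, S9, O1, C8 and C3 that carries no formal charge, and C8 and C3 are stereocentres as drawn. At the saddle point the reacting atoms form a ring of five atoms; the arrangement is endo, with the formyl group as reference group, and s-trans. One level serves throughout, B3LYP-D3(BJ)/def2-SVP, and the energies are electronic; each barrier stands above the separated molecules; every structure stays as optimised in the gas phase; a solvent model changes the energy alone. This step has a barrier of 10.1 kcal/mol in the gas phase and one of 12.7 kcal/mol in a conductor-like polarizable continuum model of acetonitrile, and the shift is +2.6 kcal/mol. With 492 steps of this class counted, this change of medium moves the barrier by +2.5 kcal/mol in the median; +1.2 kcal/mol to +3.6 kcal/mol covers eight of ten steps; this step, itself counted, lies within that span. As for a further step of this class, add 2.5 kcal/mol to its barrier in the gas phase to estimate the one in the conductor-like model of acetonitrile, plus or minus 1.3 kcal/mol, the span's greatest distance from the median; what the margin covers is the shift's spread among the counted steps, not a model's error; the margin of this class is larger than half of its median shift (1.3 kcal/mol against 2.5 kcal/mol): in eight of ten counted steps the barrier shifts the same way, by +1.2 kcal/mol at one end and +3.6 kcal/mol at the other. For the step at hand, 10.1 kcal/mol plus 2.5 kcal/mol gives 12.6 kcal/mol, beside 12.7 kcal/mol computed in the conductor-like model of acetonitrile, so that 0.1 kcal/mol lies between the two, inside the margin; without the 2.5 kcal/mol of the rule the gap is 2.6 kcal/mol. A basis as small as def2-SVP describes oxidised sulfur poorly. This step's gas-phase barrier is better taken from ωB97M-V/def2-TZVP, which on the same geometries gives 22.3 kcal/mol.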